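At the reactant end of the path stands `C[C:1]([CH3:3])=[S+:4][C-:5](C)C`, a molecule with two formal charges: a positive one on sulfur S4 and a negative one on carbon C5. S4 is joined to two carbons, by a double bond to C1 and by a single bond to C5. C1 bears two methyl groups, one of which is C3 with its hydrogen H3. C5 bears two further methyl groups and no hydrogen. With the atoms labelled, the step as drawn is `C/[C:1]([CH3:3])=[S+:4]/[C-:5](C)C>>C[C:1](=[CH2:3])[S:4][CH:5](C)C`. As drawn, from left to right, this step is a 1,4-shift of a hydrogen in a thiocarbonyl ylide, from an alkyl group on one ylide carbon to the other ylide carbon, giving a vinyl sulfide.

Comparing the two sides atom by atom locates the change. C3, C1, S4 and C5 form a chain of four atoms; H3 starts on one end of this chain and is drawn on the other end in the product. H3-C5 forms and H3-C3 breaks. C3 holds three hydrogens on the left and two on the right, where it is a methylene end, and C3-C1 rises to a double bond while C1-S4 drops to a single bond. C1 has the same three neighbours on both sides, and S4 stands between C1 and C5 on both sides. C5 has three neighbours on the left, S4 and two methyl groups, and four on the right, with the former H3 as the new one. The right-hand side carries no formal charges.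

What follows is electronic energy at B3LYP-D3(BJ)/def2-SVP in the gas phase wherever nothing else is named, with each barrier counted from the minimum at the reactant end of the path. For the bonds, the bond orders are of Wiberg's kind, in the IAO basis. The atoms to look at are H3, C3 and C5: at 26% of the stretch of the path in which the bonds change the electronic energy at B3LYP-D3(BJ)/def2-SVP in the gas phase is 11.3 kcal/mol above the minimum at the reactant end of the path, with H3-C5 at 2.15 Å (bond order 0.08), H3-C3 at 1.13 Å (0.87).

How high is the barrier for the passage of H3 from C3 to C5? The calculation gives a 16.2 kcal/mol barrier in electronic energy above the minimum at the reactant end of the path at B3LYP-D3(BJ)/def2-SVP in the gas phase. Beside it stands an 18.1 kcal/mol barrier in electronic energy above the minimum at the reactant end of the path at ωB97M-V/def2-TZVP//B3LYP-D3(BJ)/def2-SVP in the gas phase. Where does the transition state lie? The transition state lies at 60% of the stretch of the path in which the bonds change. How far have H3-C3 and H3-C5 changed there? The two forming and breaking bonds have made 35% of their change in bond order at the transition state, on average: by that measure (under 40% early, over 60% late) it is early; where it lies on the way, in per cent of the stretch, is another measure. Has one of H3-C3 and H3-C5 come further at that point? At the transition state, H3-C3 and H3-C5 are about equally far along. Do H3-C3 and H3-C5 change together or one after the other along the path? Along the path H3-C3 and H3-C5 change together. Bond by bond, H3-C3 is half changed at 65% of the stretch of the path in which the bonds change, and H3-C5 is half changed at 66% of that stretch. The path has a single stage.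

Back at H3, C3 and C5, at 95% of the stretch of the path in which the bonds change the electronic energy at B3LYP-D3(BJ)/def2-SVP in the gas phase is 16.3 kcal/mol below the minimum at the reactant end of the path, with H3-C5 at 1.11 Å (bond order 0.87), H3-C3 at 1.93 Å (0.06). The point at 95% of that stretch is not the path's end: its energy stands 22.5 kcal/mol above the minimum at the product end of the path. The step as a whole has a reaction energy of -38.8 kcal/mol in electronic energy between the minima at the two ends of the path at B3LYP-D3(BJ)/def2-SVP in the gas phase.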